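Read the two reactants as drawn. One is plain ethylene, `[CH2:5]=[CH2:1]`, with two methylene ends and no substituent on either. The other is `[H]/N=[C:4](\ON)[NH:8]C`. Its central carbon C4 carries three heteroatom groups: a doubly bonded imino nitrogen with its hydrogen, an oxygen that bears an amino group, and the methylamino nitrogen N8, which holds one hydrogen and one methyl group.

The product is a single molecule, `[H]/N=[C:4](\ON)[CH2:5][CH2:1][NH:8]C`. Set beside the reactants, it shows the two carbons of ethylene standing between C4 and N8. That calls for three changes as drawn. C5-C4 forms, C1-N8 forms, and N8-C4 breaks. The ethylene bond C1-C5, drawn double in the reactant, drops to a single bond. The four reacting atoms, C4, C5, C1 and N8, make a ring of four at the saddle point.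

What would one say of this from the structures alone? The forecaster reasoned that a four-membered arrangement of this kind should be awkward both in geometry and in its electrons, so that the barrier should be high. The forecaster thought that the groups would help somewhat. It reasoned that C4 should attract the pi electrons at C5, and that the imino nitrogen and the oxygen could take up the charge that develops. The forecaster judged that ethylene, having no substituent, would offer nothing to polarise it. The forecaster held that the bond from C4 to N8 should have some double-bond character, so that it would have to be stretched a good deal before the new bonds could take over. It therefore expected the breaking bond to be further along than the new carbon-carbon bond at the saddle point.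

Now the geometry. For the three bonds of the ring the calculation gives 2.02 Å for C5-C4 and 1.92 Å for C1-N8 and 1.50 Å for N8-C4 at the transition state. On the new carbon-carbon contact, the forecast of 2.15 Å for C5-C4 came out 0.13 Å too long, which counts as a hit. On the bond to be broken, the forecast of 1.95 Å for N8-C4 came out 0.45 Å too long.

Lengths alone do not tell how much bonding is there. For that, bond orders are Wiberg bond orders in the IAO basis and charges are IAO charges, at B3LYP-D3(BJ)/def2-SVP on the data set's geometries. At the saddle point the calculation finds an N8-C4 bond order of 0.88 at the transition state, and beside it a C1-C5 bond order of 1.31. For the two new bonds, the bond order of C5-C4 at the transition state, 0.40, is smaller than that of C1-N8, 0.48. Counted as shares of each bond's whole change, C5-C4 has made 41% of its change in bond order at the transition state, and N8-C4 has made 26% of its change in bond order. On the comparison of these two bonds: the blind forecast that N8-C4 would be further along than C5-C4 at the transition state has the numbers leaning against it: they put C5-C4 ahead, though not by enough on every measure for a firm call. For the nitrogen end of the ethylene, C1-N8 has made 47% of its change in bond order at the transition state. Over the whole ring, on average the three forming and breaking bonds stand at 38% of their change in bond order, and this is an early transition state.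

Where does the charge sit in this ring? The calculation puts 0.42 e on C4 at the transition state and -0.43 e on C5. The other two ring atoms carry -0.26 e on N8 and -0.12 e on C1.

Last comes the question of energy. For what follows, the level is B3LYP-D3/TZVP in the gas phase and the energies are given in electronic energy, unless something else is named; a barrier is counted from the separate reactants, each as the data set optimised it on its own. The energies are the RGD1 data set's own, at B3LYP-D3/TZVP; the set assigned the saddle point to this reaction with a trained classifier and reports no path followed from it at a DFT level; bond orders and charges are ours, at B3LYP-D3(BJ)/def2-SVP on the data set's geometries. For the insertion the calculation gives a barrier of 58.9 kcal/mol in electronic energy at B3LYP-D3/TZVP in the gas phase (above the separate reactants, each as the data set optimised it on its own). Against that number, the blind forecast of 42.0 kcal/mol for the barrier in electronic energy at B3LYP-D3/TZVP in the gas phase (above the separate reactants, each as the data set optimised it on its own) came out 16.9 kcal/mol too low. Comparing the two sides, the calculation gives a reaction energy of -15.7 kcal/mol in electronic energy at B3LYP-D3/TZVP in the gas phase (between the molecules of the two sides, each as the data set optimised it on its own). For the way back, with ethylene leaving the chain again, it gives a reverse barrier of 74.6 kcal/mol in electronic energy at B3LYP-D3/TZVP in the gas phase (above the product as the data set optimised it on its own).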